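What could the forecaster see? It saw the drawn structures, the list of bonds that change, the level and the medium. It saw no number of the calculation, and every claim of its forecast therefore rests on structures alone.

The step is drawn as `C=[C:2]=[CH:6][C:9](=[O:7])[OH:1]>>C=[C:2]([OH:1])[CH:6]=[C:9]=[O:7]`. Read off the drawing, the hydroxyl oxygen O1 sits on the carboxyl carbon C9 at the start and on C2, the central carbon of the allene unit, at the finish. C9-O1 breaks and O1-C2 forms. C6-C2 drops to a single bond and C9-C6 rises to a double bond. C9-O7 is drawn as a double bond on both sides, and the terminal methylene stays on C2.

What can a drawing say about the cost of moving an oxygen across three carbons? The forecaster pictured a concerted shift through a four-membered arrangement of O1, C9, C6 and C2. It reasoned that a shift of this kind would have no low-lying allowed pathway. It argued that the small ring would force poor overlap between the migrating oxygen and both end carbons. The forecaster thought that O7 and the methylene on C2 should help somewhat, and it still guessed one firm figure for the barrier from this reasoning.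

And where on the path should the saddle point lie? The forecaster judged that turning the acid into the product would cost energy, because the new arrangement should be the less stable one. It reasoned that this cost would push the transition state toward the product side, and that the forming O1-C2 should be shorter than the breaking C9-O1. It expected a late transition state. It guessed a length for each of the two partial bonds, with the breaking one stretched and the forming one somewhat shorter.

What has to be known first is the height of the climb, and for that the terms of any energy must be fixed. Unless something else is named, an energy here is an electronic energy at ωB97M-V/def2-TZVP on geometries from B3LYP-D3(BJ)/def2-SVP in the gas phase, and a barrier is counted from the minimum at the reactant end of the path. Counted that way, the calculation gives a 49.8 kcal/mol barrier in electronic energy above the minimum at the reactant end of the path at ωB97M-V/def2-TZVP//B3LYP-D3(BJ)/def2-SVP in the gas phase. The blind forecast of 58.0 kcal/mol for the barrier in electronic energy above the minimum at the reactant end of the path at ωB97M-V/def2-TZVP//B3LYP-D3(BJ)/def2-SVP in the gas phase came out 8.2 kcal/mol too high. The two ends of the path need comparing as well. Next comes a reaction energy in electronic energy between the minima at the two ends of the path at ωB97M-V/def2-TZVP//B3LYP-D3(BJ)/def2-SVP in the gas phase that comes to 5.7 kcal/mol. Is there a stopping place between them? The path has a single stage.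

What are the atoms doing on that climb? Take the carbon-oxygen bond that has to break. Its length needs a baseline, and the optimised structure supplies C9-O1 measuring 1.35 Å at the reactant end of the path. Next comes C9-O1 measuring 1.57 Å at the transition state. The forecast of 2.00 Å for C9-O1 came out 0.43 Å too long. Now the bond that has to form. The path closes with O1-C2 measuring 1.36 Å at the product end of the path. Its partner figure is O1-C2 measuring 1.82 Å at the transition state. The forecast of 1.82 Å for O1-C2 came out exactly right, which counts as a hit. How do the two partial bonds stand against each other? C9-O1 at the transition state, 1.57 Å, is shorter than O1-C2, 1.82 Å.

A length is a single measure, and a sceptic wants a second one. Bond orders are Wiberg bond orders in the IAO basis and charges are IAO charges, at B3LYP-D3(BJ)/def2-SVP. Where does the charge sit as the oxygen moves? The calculation has a charge of 0.09 e on C2 at the reactant end of the path and a charge of 0.24 e on C2 at the transition state. Beside them stand a charge of 0.52 e on C9 at the reactant end of the path and a charge of 0.48 e on C9 at the transition state. The migrating atom has a charge of -0.47 e on O1 at the reactant end of the path and a charge of -0.44 e on O1 at the transition state.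

How far have the bonds come by the top of the climb? The two bonds of the shift carry an O1-C2 bond order of 0.48 and a C9-O1 bond order of 0.69. The three remaining bonds on the list show a C6-C2 bond order of 1.40, a C9-C6 bond order of 1.25 and a C9-O7 bond order of 1.86. Expressed as progress, O1-C2 has made 45% of its change in bond order, and C9-O1 has made 37% of its change in bond order. On average the two forming and breaking bonds stand at 41% of their change in bond order. The blind forecast that the transition state would be late does not hold: the transition state is central.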